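In `COc1cccc(/[CH:7]=[CH:9]\[O:6][CH2:5][CH:2]=[CH2:4])c1>>COc1cccc([C@@H:7]([CH2:4][CH:2]=[CH2:5])[CH:9]=[O:6])c1` one bond has to be made, C7-C4, and one has to be broken, O6-C5. Around them, C9-O6 rises to a double bond and C5-C2 rises to a double bond, while C7-C9 drops to a single bond and C2-C4 drops to a single bond. The chain that carries these changes runs C7, C9, O6, C5, C2, C4, and its two ends meet in the new bond. In the product, C7 carries the methoxy-substituted benzene ring, the aldehyde carbon C9 and the allyl chain through C4. The step drawn here, read from left to right, is a Claisen-type [3,3]-sigmatropic rearrangement of an allyl vinyl or allyl aryl ether, sulfide or amine.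

Where does the saddle point of this step come from? It and the minima on both sides were optimised at B3LYP-D3(BJ)/def2-SVP in the gas phase. At that saddle point the six reacting atoms form a ring, chair in shape, lying roughly as in the chair form of cyclohexane.

How high is the barrier where the structures themselves were found? The level is B3LYP-D3(BJ)/def2-SVP in the gas phase, the energies are given in electronic energy and a barrier is counted from the reactant at its lowest located minimum, unless something else is named. For this step the calculation arrives at a 26.7 kcal/mol barrier in electronic energy above the reactant at its lowest located minimum at B3LYP-D3(BJ)/def2-SVP in the gas phase.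

What do other levels give for these structures? Two of them differ from the geometry's own level in the basis set only. One of the two delivers a 24.7 kcal/mol barrier in electronic energy above the reactant at its lowest located minimum at B3LYP-D3(BJ)/6-31G(d)//B3LYP-D3(BJ)/def2-SVP in the gas phase. The other delivers a 25.1 kcal/mol barrier in electronic energy above the reactant at its lowest located minimum at B3LYP-D3(BJ)/def2-TZVP//B3LYP-D3(BJ)/def2-SVP in the gas phase. The remaining level differs in both functional and basis set, and there the calculation reaches a 31.5 kcal/mol barrier in electronic energy above the reactant at its lowest located minimum at ωB97X-D/6-311+G(d,p)//B3LYP-D3(BJ)/def2-SVP in the gas phase.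

What of the step as a whole, from the open chain to the aldehyde? The geometry's own level gives a -10.4 kcal/mol reaction energy in electronic energy between the reactant and the product, each at its lowest located minimum at B3LYP-D3(BJ)/def2-SVP in the gas phase. The two levels with another basis set give a -11.7 kcal/mol reaction energy in electronic energy between the reactant and the product, each at its lowest located minimum at B3LYP-D3(BJ)/6-31G(d)//B3LYP-D3(BJ)/def2-SVP in the gas phase and a -11.7 kcal/mol reaction energy in electronic energy between the reactant and the product, each at its lowest located minimum at B3LYP-D3(BJ)/def2-TZVP//B3LYP-D3(BJ)/def2-SVP in the gas phase. The remaining level gives a -15.6 kcal/mol reaction energy in electronic energy between the reactant and the product, each at its lowest located minimum at ωB97X-D/6-311+G(d,p)//B3LYP-D3(BJ)/def2-SVP in the gas phase.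

How far does each barrier lie from the one at the geometry's own level? Taking the levels in the same order, going from B3LYP-D3(BJ)/def2-SVP to B3LYP-D3(BJ)/6-31G(d)//B3LYP-D3(BJ)/def2-SVP, in electronic energy in the gas phase, lowers the barrier, counted from the reactant at its lowest located minimum, by 2.0 kcal/mol. Then, going from B3LYP-D3(BJ)/def2-SVP to B3LYP-D3(BJ)/def2-TZVP//B3LYP-D3(BJ)/def2-SVP, in electronic energy in the gas phase, lowers the barrier, counted from the reactant at its lowest located minimum, by 1.6 kcal/mol. And for the remaining level, going from B3LYP-D3(BJ)/def2-SVP to ωB97X-D/6-311+G(d,p)//B3LYP-D3(BJ)/def2-SVP, in electronic energy in the gas phase, raises the barrier, counted from the reactant at its lowest located minimum, by 4.8 kcal/mol.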